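`C/[C:1]([CH3:3])=[C:9](\c1cccc(C#N)c1)[CH:2]=[O:4]`

C1 carries two methyl groups, one of which is C3 with its hydrogen H3. A double bond joins C1 to C9, and C9 also bears a phenyl ring with a cyano group in the meta position and the formyl carbon C2, which is double-bonded to O4. The step as drawn is `C/[C:1]([CH3:3])=[C:9](\c1cccc(C#N)c1)[CH:2]=[O:4]>>C[C:1](=[CH2:3])/[C:9](c1cccc(C#N)c1)=[CH:2]\[OH:4]`. The step drawn here, read from left to right, is a [1,5] sigmatropic shift of hydrogen from a methyl group, cis to the carbonyl group, to the oxygen of an enone or enal, giving a dienol. Read from the two structures, the H3-C3 bond breaks and the H3-O4 bond forms. In the same step C3-C1 rises to a double bond, C1-C9 drops to a single bond, C9-C2 rises to a double bond and C2-O4 drops to a single bond.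

From these structures one would expect a demanding shift. The forecaster reasoned that a methyl carbon-hydrogen bond would have to be stretched and that the methyl carbon would have to rehybridize. It thought that oxygen as the receiving atom should make the shift somewhat easier than an all-carbon version, and it expected the aryl group on C9 to have only a small effect. The forecaster assumed that a gas-phase setting with no acid catalysis would offer no relief. For the energy of the step the forecaster argued that an enol should normally lie above its carbonyl form. It also reasoned that the reactant would start with an alkene conjugated to the carbonyl and the more substituted alkene, so that the step should run uphill.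

How high the saddle point stands, and counted from which zero, is the next question. The level is ωB97M-V/def2-TZVP//B3LYP-D3(BJ)/def2-SVP in the gas phase, the energies are given in electronic energy and a barrier is counted from the reactant at its lowest located minimum, unless something else is named. The bare electronic energy gives a barrier of 28.6 kcal/mol at ωB97M-V/def2-TZVP//B3LYP-D3(BJ)/def2-SVP in the gas phase, in electronic energy, above the reactant at its lowest located minimum. The blind forecast of 36.0 kcal/mol for the barrier in electronic energy above the reactant at its lowest located minimum at ωB97M-V/def2-TZVP//B3LYP-D3(BJ)/def2-SVP in the gas phase came out 7.4 kcal/mol too high. The zero-point correction leads to a barrier of 26.1 kcal/mol at ωB97M-V/def2-TZVP//B3LYP-D3(BJ)/def2-SVP in the gas phase, in electronic energy with zero-point energy, above the reactant at its lowest located minimum. Enthalpy comes next, with a barrier of 25.4 kcal/mol at ωB97M-V/def2-TZVP//B3LYP-D3(BJ)/def2-SVP in the gas phase, in enthalpy, above the reactant at its lowest located minimum. The harmonic treatment of the vibrations brings a barrier of 26.9 kcal/mol at ωB97M-V/def2-TZVP//B3LYP-D3(BJ)/def2-SVP in the gas phase, in free energy (harmonic, 1 atm), above the reactant at its lowest located minimum. The treatment of the low modes yields a barrier of 26.8 kcal/mol at ωB97M-V/def2-TZVP//B3LYP-D3(BJ)/def2-SVP in the gas phase, in free energy (low modes after Grimme, 1 atm), above the reactant at its lowest located minimum.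

A standard state is the reference to which a free energy is referred; for a dissolved species that is a fixed molarity, for a gas a fixed pressure. The harmonic treatment then shows a barrier of 26.9 kcal/mol at ωB97M-V/def2-TZVP//B3LYP-D3(BJ)/def2-SVP in the gas phase, in free energy (harmonic, 1 M), above the reactant at its lowest located minimum, and the low-mode treatment shows a barrier of 26.8 kcal/mol at ωB97M-V/def2-TZVP//B3LYP-D3(BJ)/def2-SVP in the gas phase, in free energy (low modes after Grimme, 1 M), above the reactant at its lowest located minimum.

The starting point of the count is a choice as well. The path itself begins at a minimum of its own, and from there the calculation has a barrier of 28.4 kcal/mol at ωB97M-V/def2-TZVP//B3LYP-D3(BJ)/def2-SVP in the gas phase, in electronic energy, above the minimum at the reactant end of the path.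

The path leads to the dienol `C=C(C)/C(=C\O)c1cccc(C#N)c1`. The reaction carries a reaction energy of 7.5 kcal/mol at B3LYP-D3(BJ)/def2-SVP in the gas phase, in electronic energy, between the minima at the two ends of the path. The path shows a reaction energy of 6.4 kcal/mol at ωB97M-V/def2-TZVP//B3LYP-D3(BJ)/def2-SVP in the gas phase, in electronic energy, between the minima at the two ends of the path. The step has a reaction energy of 6.5 kcal/mol at ωB97M-V/def2-TZVP//B3LYP-D3(BJ)/def2-SVP in the gas phase, in electronic energy, between the reactant and the product, each at its lowest located minimum. The blind forecast of 12.0 kcal/mol for the reaction energy in electronic energy between the reactant and the product, each at its lowest located minimum at ωB97M-V/def2-TZVP//B3LYP-D3(BJ)/def2-SVP in the gas phase came out 5.5 kcal/mol too high.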